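A: Begin with what the forecaster could see: the drawn reactant `C[C:7](C)([O:9][CH3:5])[CH3:3]`, the drawn products `C[C:7](C)=[O+:9][CH2-:5]` and `[CH4:3]`, the list of bonds that change, and the questions asked. What it lacked was every number of the calculation.

B: Then read the drawing for me. Which atoms take part?

A: C7 is the quaternary carbon. It bears the methyl carbon C3, two further methyl groups and the oxygen O9. O9 bears the methoxy carbon C5, and H5 is one of the hydrogens on C5. Between reactant and products, C7-C3 breaks, C5-H5 breaks and C3-H5 forms. C3 and H5 then belong to methane. In the other product O9 is drawn with a formal positive charge and a double bond to C7, and C5 with a formal negative charge.

B: And the reacting atoms at the saddle point?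

A: C3, C7, O9, C5 and H5 form a ring of five atoms.

B: How did the forecaster argue toward a barrier?

A: The forecaster reasoned that two unactivated bonds would have to be given up with scant bond formation in return, though it was mistaken to count C5-H5 as unactivated, since that bond is α to the ether oxygen. It thought the charge separation in the product would burden the new bonding between carbon and oxygen. The forecaster judged that the two methyl groups remaining on the quaternary carbon would help the positive centre somewhat, but that they could not bring the barrier down dramatically. A very large activation energy was expected.

B: And the look of the transition state?

A: The forecaster pictured the charge-separated product as lying high above the reactant, so it expected a saddle point resembling that product. The carbon-carbon bond should then be close to severed. The new bond to hydrogen should already be fairly short.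

The saddle point and the energies at ωB97X-D3/def2-TZVP are those of the data set of Grambow, Pattanaik and Green: electronic energies with zero-point energy in the gas phase, each side as the set optimised it, the molecules of a side together as one complex. The set checked that the motion of the imaginary mode fits the bonds that change and reports no path followed down from the saddle point. Bond orders (Wiberg, IAO basis) and IAO charges are ours, at B3LYP-D3(BJ)/def2-SVP on the set's geometries, as is any energy named at that level.

B: Take the geometry before the energies. What does C7-C3 look like?

A: The optimised structures have a C7-C3 distance of 1.53 Å in the reactant and a C7-C3 distance of 2.38 Å at the transition state. On this breaking bond, the forecast of 2.25 Å for C7-C3 is 0.13 Å shorter than the calculated value and counts as a hit.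

B: Next the hydrogen and its two carbons.

A: For the bond to the methyl carbon the saddle point shows a C3-H5 distance of 1.33 Å, set against a C3-H5 distance of 1.09 Å in the products' complex. The blind forecast of 1.40 Å for C3-H5 at the transition state is 0.07 Å longer than the calculated value and counts as a hit.

B: And the other side of H5?

A: There the calculation finds a C5-H5 distance of 1.09 Å in the reactant and a C5-H5 distance of 1.47 Å at the transition state. Between the two contacts of H5, C3-H5 at the transition state, 1.33 Å, is shorter than C5-H5, 1.47 Å.

B: What do the bond orders say about the hydrogen?

A: They come out as a bond order of 0.55 for C3-H5 at the transition state and a bond order of 0.42 for C5-H5. In shares of change, C3-H5 stands at 57% of its change in bond order, and C5-H5 stands at 57% of its change in bond order.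

B: The carbon-carbon bond, and the bond from oxygen to C7?

A: The analysis assigns a bond order of 0.30 for C7-C3 and a bond order of 1.26 for O9-C7. As a share, C7-C3 stands at 70% of its change in bond order.

B: An average over the three?

A: The three forming and breaking bonds have made 61% of their change in bond order on average. Regarding the position of the saddle point, the blind forecast that the transition state would be late holds: the saddle point is late.

B: Do the charges on the two carbons that exchange H5 differ between the two pictures?

A: C3 carries a charge of -0.40 e on C3 in the reactant and a charge of -0.57 e on C3 at the transition state. C5 carries a charge of -0.18 e on C5 in the reactant and a charge of -0.27 e on C5 at the transition state.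

B: What marks the stationary point as a saddle point?

A: It has a single imaginary frequency of 1349i cm-1.

B: Now the energies. Where do the products stand?

A: The two sides differ by a 63.0 kcal/mol reaction energy.

B: And the way back?

A: The back reaction faces a 24.6 kcal/mol reverse barrier above the products' complex.

B: That leaves the forward climb.

A: The forward climb comes out as an 87.6 kcal/mol barrier above the reactant. For that quantity, the blind forecast of 88.0 kcal/mol for the barrier lies 0.4 kcal/mol over the calculated value and counts as a hit.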